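`[H]/N=[C:4](/[NH:8]CC=C)[CH3:2]`

The bonds of this step change in a ring of four atoms at the saddle point, made up of C2, C4, N8 and H8: `[H]/N=[C:4](/[NH:8]CC=C)[CH3:2]>>C=CC[N:8]=[C:4]=N.[CH4:2]`. The class of this step gathers steps that start from one molecule, drawn from two public data sets and recomputed at one level, in each of which, as here, a carbon-hydrogen bond forms, a carbon-carbon bond breaks, a hydrogen-nitrogen bond breaks and a carbon-nitrogen single bond becomes a double bond. For the class it counts which bonds change and which of them share an atom, nothing else in the molecule; no member has more than 9 non-hydrogen atoms. The reactant, `[H]/N=[C:4](\[CH3:2])[NH:8]CC=C`, is an amidine. Its carbon C4 carries three groups: the methyl carbon C2, a nitrogen that is doubly bonded to C4 and bears one hydrogen, and the amine nitrogen N8. C2 bears three hydrogens besides its bond to C4. Besides H8, N8 bears an allyl group, attached through its methylene end, with the carbon-carbon double bond at its other end. The step breaks N8-H8 and C2-C4 and forms C2-H8, and N8-C4 rises to a double bond. One molecule gives two products: methane, `[CH4:2]`, in which C2 now bears the former H8 as its fourth hydrogen, and the carbodiimide `C=CC[N:8]=[C:4]=N`, in which C4 now bears two double bonds, one to each nitrogen, and N8 bears the allyl group and no hydrogen. One level throughout, B3LYP-D3(BJ)/def2-SVP, gas phase, geometries and harmonic frequencies included; in this class one molecule passes through the saddle point; each barrier is taken from the minimum at the reactant end of the path. A barrier with zero-point energy is the electronic barrier plus the change in the energy that vibrations retain at absolute zero. This step's barrier: 92.3 kcal/mol in electronic energy, 85.1 kcal/mol with zero-point energy; the correction is -7.2 kcal/mol. Among 163 steps of this class the correction runs from -6.6 kcal/mol to -3.5 kcal/mol in four cases of five, with -5.1 kcal/mol as its median; the step told here lies under that range. A margin of 1.6 kcal/mol around the electronic barrier less 5.1 kcal/mol took in at least four in five of these steps: keep it for a further step. Applied here the rule yields 87.2 kcal/mol, the calculation 85.1 kcal/mol; that leaves 2.1 kcal/mol, which is outside the margin.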